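What happens at the reacting atoms of the step `Brc1ccc(C[C:6]#[CH:7])cc1.C[S:2][OH:3]>>C[S@@:2]([C:6](Cc1ccc(Br)cc1)=[CH2:7])=[O:3]`, and what margin belongs to a further step of its class?

C7-H3 and C6-S2 have to be made, and O3-H3 has to be broken. As drawn, from left to right, this step is a syn addition of a sulfenic acid to an alkyne over five centres, giving the vinyl sulfoxide.

The left side holds two molecules. One is a terminal alkyne: C7 carries one hydrogen, and C6 carries a methylene group joined to a benzene ring, with bromine para to that methylene group on the ring. The other is methanesulfenic acid: S2 bears a methyl group and O3, and O3 bears H3. The right side holds one molecule, the sulfoxide. H3 passes from O3 to C7, which then carries two hydrogens and forms the methylene end of the alkene. S2 is now bonded to the internal alkene carbon, C6, the atom that bears the benzylic group. C7-C6 is drawn as a triple bond on the left and as a double bond on the right. The link between sulfur and oxygen is drawn single on the left and double on the right, and O3 is a terminal oxygen in the product, with no hydrogen on it. S2 in the product bears methyl, O3 and C6, and it is drawn as a stereocentre.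

The comparison is of electronic energies in the gas phase; reaction energies are differences between the separate, relaxed molecules of the two sides; the geometries come from B3LYP-D3(BJ)/def2-SVP and stay the same at both levels. This step's reaction energy reads -29.7 kcal/mol at M06-2X/def2-TZVP and -32.6 kcal/mol at ωB97M-V/def2-TZVP; the shift is -2.9 kcal/mol. Among the 289 steps counted for this class, the shift has its median at -2.9 kcal/mol; -3.4 kcal/mol to -2.6 kcal/mol holds eight of ten; this step, one of those counted, lies inside that span. With a further step of this class in hand, take 2.9 kcal/mol off the value at M06-2X/def2-TZVP, and the result estimates its reaction energy at ωB97M-V/def2-TZVP, with a margin of 0.5 kcal/mol (how far the span above reaches from its median); what the margin covers is the shift's spread among the counted steps, not the error of either level. Worked on this step, -29.7 kcal/mol less 2.9 kcal/mol makes -32.6 kcal/mol: the value at ωB97M-V/def2-TZVP, to the tenth.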